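`COC(=O)C[N:1]=[N+:9]=[N-:6].CO[C:5](C)=[CH2:4]`

Start with the drawing. N1 of the azide carries a methylene group, and that methylene bears the methyl ester group. N6 is the terminal nitrogen, with N9 between it and N1. C5 of the alkene carries a methoxy group and a methyl group, and C4 at the other end is a bare methylene. Drawn out, the step is `COC(=O)C[N:1]=[N+:9]=[N-:6].CO[C:5](C)=[CH2:4]>>COC(=O)C[N:1]1[N:9]=[N:6][CH2:4][C@@:5]1(C)OC`. The step drawn here, read from left to right, is a 1,3-dipolar cycloaddition of an azide to an alkene. Two bonds form, N1-C5 and N6-C4, and a five-membered ring closes through N1, N9, N6, C4 and C5.

How high should this be, from the structures alone? The forecaster reasoned that an electron-rich alkene would pair well with an electron-poor azide. It expected the barrier to stay below that of an unactivated alkene, but the quaternary center forming at C5 should keep it from being very low. For the energy of the whole step, the forecaster argued that trading two pi bonds for two sigma bonds would make the reaction clearly downhill. The quaternary carbon and the lost azide system should temper that release.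

Note to self: one saddle point, several honest numbers for its barrier. Convention for everything below: the level is ωB97M-V/def2-TZVP//B3LYP-D3(BJ)/def2-SVP in the gas phase, the energies are given in electronic energy and a barrier is counted from the separated molecules, unless something else is named. The step needs a 19.4 kcal/mol barrier above the separated molecules, in electronic energy at ωB97M-V/def2-TZVP//B3LYP-D3(BJ)/def2-SVP in the gas phase. The blind forecast of 18.0 kcal/mol for the barrier in electronic energy above the separated molecules at ωB97M-V/def2-TZVP//B3LYP-D3(BJ)/def2-SVP in the gas phase proved 1.4 kcal/mol too low, which counts as a hit.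

Now swap the kind of energy, one kind at a time, keeping the same saddle point. Zero-point energy brings a 20.2 kcal/mol barrier above the separated molecules, in electronic energy with zero-point energy at ωB97M-V/def2-TZVP//B3LYP-D3(BJ)/def2-SVP in the gas phase. Enthalpy comes next, with a 19.7 kcal/mol barrier above the separated molecules, in enthalpy at ωB97M-V/def2-TZVP//B3LYP-D3(BJ)/def2-SVP in the gas phase. Free energy in its harmonic form stands at a 32.8 kcal/mol barrier above the separated molecules, in free energy (harmonic, 1 atm) at ωB97M-V/def2-TZVP//B3LYP-D3(BJ)/def2-SVP in the gas phase. The change of standard state brings a 30.9 kcal/mol barrier above the separated molecules, in free energy (harmonic, 1 M) at ωB97M-V/def2-TZVP//B3LYP-D3(BJ)/def2-SVP in the gas phase.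

The treatment of low modes after Grimme gives each vibration an entropy between that of a harmonic oscillator and that of a free rotor, the softer the vibration the closer to the rotor, and it leaves zero-point energy and enthalpy harmonic. This treatment brings a 33.7 kcal/mol barrier above the separated molecules, in free energy (low modes after Grimme, 1 atm) at ωB97M-V/def2-TZVP//B3LYP-D3(BJ)/def2-SVP in the gas phase. With both changes in place, the calculation has a 31.8 kcal/mol barrier above the separated molecules, in free energy (low modes after Grimme, 1 M) at ωB97M-V/def2-TZVP//B3LYP-D3(BJ)/def2-SVP in the gas phase.

Next, the same geometries at other levels. With the saddle point and the minima on both sides kept as optimised at B3LYP-D3(BJ)/def2-SVP, the barrier in electronic energy above the separated molecules in the gas phase comes to 11.9 kcal/mol at B3LYP-D3(BJ)/def2-SVP, 16.8 kcal/mol at B3LYP-D3(BJ)/def2-TZVP, 17.9 kcal/mol at ωB97X-D/6-311+G(d,p) and 19.4 kcal/mol at ωB97M-V/def2-TZVP. Counted against the geometry's own level, from B3LYP-D3(BJ)/def2-SVP to B3LYP-D3(BJ)/def2-TZVP//B3LYP-D3(BJ)/def2-SVP the barrier, counted from the separated molecules, rises by 4.9 kcal/mol; both barriers are in electronic energy in the gas phase. On the same footing, from B3LYP-D3(BJ)/def2-SVP to ωB97X-D/6-311+G(d,p)//B3LYP-D3(BJ)/def2-SVP the barrier, counted from the separated molecules, rises by 6.0 kcal/mol; both barriers are in electronic energy in the gas phase.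

Last, where the step leads. The path ends with a reaction energy of -25.1 kcal/mol between the minima at the two ends of the path, in electronic energy at ωB97M-V/def2-TZVP//B3LYP-D3(BJ)/def2-SVP in the gas phase. It also carries a reaction energy of -19.9 kcal/mol between the minima at the two ends of the path, in electronic energy at B3LYP-D3(BJ)/def2-SVP in the gas phase. Next stands a reaction energy of -32.2 kcal/mol between the separate, relaxed molecules of the two sides, in electronic energy at ωB97M-V/def2-TZVP//B3LYP-D3(BJ)/def2-SVP in the gas phase. The blind forecast of -26.0 kcal/mol for the reaction energy in electronic energy between the separate, relaxed molecules of the two sides at ωB97M-V/def2-TZVP//B3LYP-D3(BJ)/def2-SVP in the gas phase proved 6.2 kcal/mol too high.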